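`[H]/N=[C:4]1/C[C:5](C)=[N:8]/[C:6]1=N/[H]`

Notes to self on this ring contraction. Bonds to track: C4-C5 forms and C6-C4 breaks. Both sit next to N8, which links C5 and C6 throughout.

The labelled reactant is `[H]/N=[C:4]1/C[C:5](C)=[N:8]/[C:6]1=N/[H]`. As drawn it is a five-membered ring: C4 carries an exocyclic imine, a methylene joins C4 to C5, C5 bears the methyl group and is double-bonded to N8, N8 is bonded to C6, and C6 carries the second exocyclic imine and closes back onto C4. The labelled product is `[H]/N=[C:4]1/C[C:5]1(C)[N:8]=[C:6]=N`. Here C4, the methylene carbon and C5 make a three-membered ring, and C6 hangs outside it on N8. In the drawings C5-N8 drops to a single bond, while C6-N8 rises to a double bond. So C4 swaps its partner, giving up C6 and taking C5, and the unit of N8 and C6 ends up as a chain on C5.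

At the saddle point the reacting atoms C4, C5, N8 and C6 form a ring of four atoms.

Questions I want answered. How high is the barrier for this swap at the level that gave the structures? What do the other two levels give as single points on those structures? By how much does each differ from the geometry's own level?

Convention, stated once: barriers are counted from the minimum at the reactant end of the path; unless something else is named they are given in electronic energy, in the gas phase, at B3LYP-D3(BJ)/def2-SVP.

For the barriers, keeping the structures of the saddle point and of the minima on both sides as B3LYP-D3(BJ)/def2-SVP gave them, the barrier in electronic energy above the minimum at the reactant end of the path in the gas phase is 86.6 kcal/mol at B3LYP-D3(BJ)/def2-SVP, 86.6 kcal/mol at B3LYP/def2-SVP and 87.4 kcal/mol at M06-2X/def2-TZVP.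

The reaction energies get their own paragraph. With the geometry's own level the calculation finds a reaction energy of 38.6 kcal/mol in electronic energy between the minima at the two ends of the path at B3LYP-D3(BJ)/def2-SVP in the gas phase. The second level returns a reaction energy of 37.7 kcal/mol in electronic energy between the minima at the two ends of the path at B3LYP/def2-SVP//B3LYP-D3(BJ)/def2-SVP in the gas phase. The third level yields a reaction energy of 36.6 kcal/mol in electronic energy between the minima at the two ends of the path at M06-2X/def2-TZVP//B3LYP-D3(BJ)/def2-SVP in the gas phase.

Now the shifts, same order of levels. Set against B3LYP-D3(BJ)/def2-SVP, B3LYP/def2-SVP//B3LYP-D3(BJ)/def2-SVP moves the barrier, counted from the minimum at the reactant end of the path, by 0.1 kcal/mol, which counts as about the same, both in electronic energy in the gas phase. Set against B3LYP-D3(BJ)/def2-SVP, M06-2X/def2-TZVP//B3LYP-D3(BJ)/def2-SVP moves the barrier, counted from the minimum at the reactant end of the path, by 0.8 kcal/mol, which counts as about the same, both in electronic energy in the gas phase.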